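The bonds that have to be made and broken come straight from the drawing, so let us put it on the board: `CC(=O)c1ccc([C:2]2=[CH:4][C:3](=O)[C@H:6]2C)cc1>>CC(=O)c1ccc(/[C:2]([CH:4]=[C:3]=O)=[CH:6]/C)cc1`. C3-C6 breaks, and no bond forms between atoms that stand apart on the left. The left-hand molecule holds a four-membered ring. Going round it we meet C2, C4, C3 and C6, and back to C2. C2 carries a benzene ring with an acetyl group para to it, C3 carries the ring's carbonyl oxygen, C4 carries a hydrogen, and C6 carries a hydrogen and a methyl group. As drawn, C4-C2 is the double bond of the ring, and C3-C6, C3-C4 and C2-C6 are single. On the right the ring is gone. C3-C4 rises to a double bond, C2-C6 rises to a double bond, and C4-C2 drops to a single bond. The open chain runs from C6 through C2 and C4 to C3, and C3 is doubly bonded to C4 and to the oxygen. The acetyl group is drawn alike on both sides.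

As drawn, from left to right, this step is an electrocyclic ring opening of a cyclobutenone to a vinylketene.

Before we walk the path, we fix our terms: barriers are counted from the minimum at the reactant end of the path; unless something else is named they are given in electronic energy, in the gas phase, at B3LYP-D3(BJ)/def2-SVP. For the bonds, by bond order is meant the Wiberg bond order in the IAO basis, by charge the IAO charge.

Let us keep our eyes on C3-C6, the bond between the carbonyl carbon C3 and the methyl-bearing carbon C6. At 3% of the stretch of the path in which the bonds change the electronic energy at B3LYP-D3(BJ)/def2-SVP in the gas phase is 10.6 kcal/mol above the minimum at the reactant end of the path, with C3-C6 at 1.66 Å (bond order 0.85).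

Where does the transition state lie? The transition state lies at 53% of the stretch of the path in which the bonds change.

How high does the path climb? The climb comes out as a 28.4 kcal/mol barrier in electronic energy above the minimum at the reactant end of the path at B3LYP-D3(BJ)/def2-SVP in the gas phase. Beside it stands a 31.4 kcal/mol barrier in electronic energy above the minimum at the reactant end of the path at ωB97M-V/def2-TZVP//B3LYP-D3(BJ)/def2-SVP in the gas phase.

How far has the bond change come at the transition state? Judged by how far the bond change has come at the transition state, 58% (under 40% early, over 60% late), the transition state is central; the per cent of the stretch says where it lies on the way, which is another measure.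

Where on the stretch does C3-C6 reach the middle of its change? C3-C6 reaches half of its change at 47% of the stretch of the path in which the bonds change. Along the path the bonds change in one stage.

We look again at C3-C6, with C3 and C6 as its two ends. At 76% of the stretch of the path in which the bonds change the electronic energy at B3LYP-D3(BJ)/def2-SVP in the gas phase is 23.7 kcal/mol above the minimum at the reactant end of the path, with C3-C6 at 2.32 Å (bond order 0.19). The point at 76% of that stretch is not the path's end: its energy stands 23.5 kcal/mol above the minimum at the product end of the path. The calculation gives a reaction energy of 0.2 kcal/mol in electronic energy between the minima at the two ends of the path at B3LYP-D3(BJ)/def2-SVP in the gas phase.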